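Study notes on one step: `O=C(Nc1cc(c(c(c1)OC)OC)OC)/[CH:5]=[CH:1]/c1c(cccc1[N+]([O-])=O)O.[cH:2]1[cH:9][cH:3][cH:6]o1>>c1ccc(O)c(c1[N+](=O)[O-])[C@@H:1]1[C@@H:5](C(Nc2cc(c(c(c2)OC)OC)OC)=O)[C@@H:2]2O[C@H:6]1[CH:3]=[CH:9]2`.

The forecaster's first thought was that furan would serve as the four-carbon partner and the alkene C1-C5 as the two-carbon partner, with both new bonds forming in one go. The forecaster was shown the structures, the bonds that change, the method and the questions, and no number.

The forecaster reasoned that furan would be a poor partner because it would have to give up the special stability of its ring. The forecaster judged the alkene to be only moderately activated, since an amide should be a weaker acceptor than an ester or a ketone. The nitroaryl ring should help somewhat by lowering the acceptor orbital, but the forecaster argued that the twist of that ring would limit the help. A substituent on each alkene carbon should add a further cost. The forecaster expected dispersion between the aryl face and furan to offset part of all this. The forecaster inferred one number for the barrier from these terms.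

For the geometry, the forecaster reasoned that the amide alone would make C1 the more electrophilic carbon. The forecaster expected the ring on C1 to hinder approach by C6, however. It reasoned as well that bonding first at C5 would build negative charge at C1 next to the nitroaryl ring. The forecaster assumed a fairly late transition state for a furan, and it guessed a length for each bond from that. The forecaster concluded that C5-C2 should be the shorter bond and C1-C6 the longer one.

Now the drawing itself. In the substrate, C1 and C5 share the alkene double bond, C5 carries the amide carbonyl and C1 carries the aryl ring. In the furan, C6 and C2 are the carbons bonded to the ring oxygen. In the product, C1-C6 and C5-C2 are new bonds and the oxygen bridges C6 and C2. C5-C1 falls to a single bond, and C3-C9 turns into a double bond.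

This is a Diels-Alder reaction.

OrbMol v2 (a neural network potential) gave the coordinates and energies. The potential approximates ωB97M-V/def2-TZVPD. A small network trained on like steps at the potential's target DFT level corrected both geometries and energies. Numbers mean gas-phase electronic energy, counted from the separated molecules.

The balance of the two sides is an energy of reaction of -9.9 kcal/mol, between the isolated, relaxed molecules of the two sides. On the climb, the calculation shows an 18.6 kcal/mol barrier. The blind guess of 22.0 kcal/mol for the barrier ended up 3.4 kcal/mol too high. A single initial conformer underlies the barrier.

Next, the bonds. Charges and Wiberg bond orders are those of GFN2-xTB. For the old alkene bond the computed structure has a C5-C1 bond order of 1.37 in the transition state. Around the furan ring the computed values are a C6-C3 bond order of 1.29, a C3-C9 bond order of 1.57 and a C9-C2 bond order of 1.29. On the charges, the substrate has taken up electron density at the saddle point, and the furan has given up electron density at the transition state.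

Now the new bonds. The bond between C1 and C6 comes with a C1-C6 bond order of 0.39 in the transition state. For comparison, the computation yields C1-C6 measuring 1.57 Å in the path's last minimum. The saddle point geometry shows a C1-C6 distance of 2.06 Å at the saddle. The forecast of 2.33 Å for C1-C6 turned out 0.27 Å too long.

The partner bond comes with a C5-C2 bond order of 0.36. For reference, the calculation gives C5-C2 at 1.57 Å at the path's end. C5-C2 at the saddle, 2.13 Å, is longer than C1-C6, 2.06 Å. The forecaster's guess that C5-C2 would be the shorter bond did not hold. The blind guess of 2.08 Å for C5-C2 at the transition state turned out 0.05 Å too short. The carbonyl group on the alkene lies under the diene (endo), and the other approach is not told here.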